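The bonds to be made and broken are read from `CC[C:10]1=[C:4](C)[C@:11]2(C)[N:6]=[N:8][C@H:5]1[N:9]=[N:1]2>>CC[c:10]1[cH:5][n:8][n:6][c:11](C)[c:4]1C.[N:9]#[N:1]`: none is made, and two break, C11-N1 and C5-N9. The step drawn here, read from left to right, is a retro-Diels-Alder loss of dinitrogen from the bicyclic adduct of an azine and an alkyne. The reactant is a bicycle whose bridgeheads are C11 and C5, linked by three bridges of two atoms each. One bridge is the carbon pair C4 and C10, joined by a double bond, with C4 attached to C11 and C10 attached to C5. A second is the nitrogen pair N6 and N8, also doubly bonded, with N6 on C11 and N8 on C5. The third is the nitrogen pair N1 and N9, doubly bonded, with N1 on C11 and N9 on C5. C11 carries a methyl group, C5 a hydrogen, C4 a methyl group and C10 an ethyl group. With C11-N1 and C5-N9 broken, N1 and N9 leave as dinitrogen, `[N:9]#[N:1]`, and N1-N9 becomes a triple bond. What remains is `CC[c:10]1[cH:5][n:8][n:6][c:11](C)[c:4]1C`, a pyridazine, whose six-membered ring runs through C11, C4, C10, C5, N8 and N6: C11-N6, C11-C4, C5-N8 and C5-C10 gain double-bond character, and N8-N6 and C4-C10 take on single-bond character. Both barriers are electronic energies in the gas phase, counted from the reactant at its lowest located minimum, on geometries from B3LYP-D3(BJ)/def2-SVP. At B3LYP-D3(BJ)/def2-SVP this step's barrier is 1.5 kcal/mol, at B3LYP-D3(BJ)/def2-TZVP 0.9 kcal/mol: a move by -0.6 kcal/mol. In its class the 54 steps computed alike have a median move of -0.5 kcal/mol; eight of ten of those steps lie between -0.6 kcal/mol and -0.4 kcal/mol: this step lies at the lower edge of that span. For a next step computed alike expect the barrier at B3LYP-D3(BJ)/def2-TZVP within 0.1 kcal/mol of its barrier at B3LYP-D3(BJ)/def2-SVP plus the class's median: in eight of ten cases or more a counted step stayed within the allowance. 0.6 kcal/mol is this step's miss with nothing added, 0.1 kcal/mol its miss with the median added (1.5 kcal/mol gives 1.0 kcal/mol, against 0.9 kcal/mol at B3LYP-D3(BJ)/def2-TZVP); the second is within the allowance. This step is one of the 54 steps counted.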